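`COC(=O)[C:8](C(C)=O)=[N+:4]=[N-:5].COC(=O)C[C:6]#[CH:3]`

Let us start with the ring on the board: C8, N4, N5, C3 and C6, the reacting atoms, which form a ring of five atoms in this step. The reaction as drawn is `COC(=O)[C:8](C(C)=O)=[N+:4]=[N-:5].COC(=O)C[C:6]#[CH:3]>>COC(=O)C[C:6]1=[CH:3][N:5]=[N:4][C@@:8]1(C(C)=O)C(=O)OC`.

As drawn, from left to right, this step is a 1,3-dipolar cycloaddition of a diazo compound to an alkyne.

Take the left-hand molecule. C8 carries an ester group and an acetyl group and is bonded to N4, the central nitrogen, which has the formal positive charge. N5 stands at the terminal position and has the formal negative charge. In the right-hand molecule, C6 and C3 are joined by a triple bond. C3 is the terminal carbon and keeps its hydrogen, while C6 carries a methylene group leading to a second ester group.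

Now we read across the arrow. Two bonds must form: C8-C6 and N5-C3. C8-N4 drops to a single bond. C6-C3 is drawn triple on the left and double on the right. In the drawn product, C8 is the ring carbon that holds both the ester group and the acetyl group, and the methylene arm stays on C6.

Two conventions go on the board next. What follows is electronic energy at B3LYP-D3(BJ)/def2-SVP in the gas phase, with each barrier counted from the complex of the two partners, wherever nothing else is named. By bond order is meant the Wiberg bond order in the IAO basis. The path runs in one stage.

We walk this path from the reactant end, and the atoms to watch are C8 with C6, and N5 with C3. 1% of the way along the stretch of the path in which the bonds change, the electronic energy at B3LYP-D3(BJ)/def2-SVP in the gas phase lies 14.0 kcal/mol above the complex of the two partners; C8-C6 measures 2.67 Å (bond order 0.05), N5-C3 measures 2.47 Å (0.07).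

Where does the transition state lie? The transition state lies at 37% of the stretch of the path in which the bonds change.

How high does it stand? The calculation gives a barrier of 25.0 kcal/mol in electronic energy above the complex of the two partners at B3LYP-D3(BJ)/def2-SVP in the gas phase, and beside it we write a barrier of 27.8 kcal/mol in electronic energy above the complex of the two partners at ωB97M-V/def2-TZVP//B3LYP-D3(BJ)/def2-SVP in the gas phase.

How far have the two forming bonds come there, taken as a pair? The two forming bonds have made 31% of their change in bond order at the transition state, on average: by that measure (under 40% early, over 60% late) it is early; where it lies on the way, in per cent of the stretch, is another measure.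

We go on along the path and return to the same two pairs of atoms, C8 with C6 and N5 with C3. 50% of the way along the stretch of the path in which the bonds change, the electronic energy at B3LYP-D3(BJ)/def2-SVP in the gas phase lies 22.4 kcal/mol above the complex of the two partners; C8-C6 measures 2.16 Å (bond order 0.43), N5-C3 measures 1.95 Å (0.56).

From the point at 50% of that stretch the energy has 55.3 kcal/mol yet to fall to the minimum at the product end of the path. For the whole step we write a reaction energy that comes to -32.9 kcal/mol in electronic energy between the minima at the two ends of the path at B3LYP-D3(BJ)/def2-SVP in the gas phase.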